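A: How high is the barrier of this step, and how much does that number change with the level of theory?

B: Start with the drawing: `C[C:8]1=[CH:3]C[CH:6]=[CH:9]1.c1coc(C[CH:4]=[O:5])n1>>C[C:8]1=[CH:9][C@H:6]2C[C@@H:3]1[C@H:4](Cc1ncco1)[O:5]2`. In the five-membered carbon ring of `C[C:8]1=[CH:3]C[CH:6]=[CH:9]1`, a methyl group sits on C8. C3 and C6 carry one hydrogen each and are joined through the ring's methylene carbon. In `[O:5]=[CH:4]Cc1ncco1`, C4 is the aldehyde carbon, doubly bonded to O5. It also carries a methylene group, and that group leads to a five-membered ring holding one oxygen and one nitrogen, attached at the carbon between those two atoms.

Two bonds must form, C3-C4 and C6-O5. C4-O5 drops to a single bond, C3-C8 drops to a single bond, C9-C6 drops to a single bond, and C8-C9 rises to a double bond. In the product, C3 and C6 are linked by three bridges: the methylene carbon, the pair C8 and C9, and the pair C4 and O5.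

The step drawn here, read from left to right, is a hetero-Diels-Alder reaction of a diene with a heterodienophile. The transition state here is exo, and its reacting atoms form a ring of six atoms.

The saddle point and the minima on both sides were optimised at B3LYP-D3(BJ)/def2-SVP, and every other level in this answer is a single point on those structures. That leaves three questions. What does each of the other levels do to the barrier? How high is the barrier at each level? And what becomes of the reaction energy?

One convention comes ahead of all the energies. Unless something else is named, an energy here is an electronic energy at B3LYP-D3(BJ)/def2-SVP in the gas phase and a barrier is counted from the separated molecules.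

Take the shifts now, beginning with a change of both functional and basis set: set against B3LYP-D3(BJ)/def2-SVP, M06-2X/def2-TZVP//B3LYP-D3(BJ)/def2-SVP raises the barrier, counted from the separated molecules, by 6.2 kcal/mol; both barriers are in electronic energy in the gas phase. Next comes a change of functional alone: set against B3LYP-D3(BJ)/def2-SVP, PBE0-D3(BJ)/def2-SVP//B3LYP-D3(BJ)/def2-SVP lowers the barrier, counted from the separated molecules, by 2.8 kcal/mol; both barriers are in electronic energy in the gas phase. The same functional on the other basis set comes last: set against B3LYP-D3(BJ)/def2-SVP, PBE0-D3(BJ)/def2-TZVP//B3LYP-D3(BJ)/def2-SVP moves the barrier, counted from the separated molecules, by 0.7 kcal/mol: the two values count as about the same; both barriers are in electronic energy in the gas phase.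

With the shifts in hand, we can turn to the barriers themselves, level by level. One set of structures, the saddle point and the minima on both sides as optimised at B3LYP-D3(BJ)/def2-SVP, gives a barrier in electronic energy above the separated molecules in the gas phase of 14.8 kcal/mol at B3LYP-D3(BJ)/def2-SVP, 21.0 kcal/mol at M06-2X/def2-TZVP, 12.0 kcal/mol at PBE0-D3(BJ)/def2-SVP and 15.5 kcal/mol at PBE0-D3(BJ)/def2-TZVP.

Now the two ends of the step, with the levels in the same order. At the geometry's own level of theory, the calculation arrives at a -12.8 kcal/mol reaction energy between the separate, relaxed molecules of the two sides, in electronic energy at B3LYP-D3(BJ)/def2-SVP in the gas phase. Beside it stands a -14.4 kcal/mol reaction energy between the separate, relaxed molecules of the two sides, in electronic energy at M06-2X/def2-TZVP//B3LYP-D3(BJ)/def2-SVP in the gas phase. The remaining two single points give a -21.3 kcal/mol reaction energy between the separate, relaxed molecules of the two sides, in electronic energy at PBE0-D3(BJ)/def2-SVP//B3LYP-D3(BJ)/def2-SVP in the gas phase and a -16.9 kcal/mol reaction energy between the separate, relaxed molecules of the two sides, in electronic energy at PBE0-D3(BJ)/def2-TZVP//B3LYP-D3(BJ)/def2-SVP in the gas phase.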